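How high is the barrier of this ring closure, and which of the numbers quoted for it do you mean?

Start with the drawing. In `[CH2:7]=[CH:6][C:8](=[OH+])[C:5](=[CH2:1])OC(C)(C)C` a tert-butoxy group sits on C5 through its oxygen, and C5 also carries the methylene end C1. C8 is bonded to C5 and bears the protonated carbonyl oxygen. C6 stands on the other side of C8 and is joined to the methylene end C7 by a double bond. C7-C1 forms and closes the chain, while C7-C6 and C5-C1 each drop to a single bond and C5-C8 rises to a double bond. The product `CC(C)(C)O[C:5]1=[C:8](O)[CH+:6][CH2:7][CH2:1]1` has a five-membered ring. As drawn, it carries a hydroxyl group on C8 and the positive charge on C6.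

The forecaster expected this kind of closure to come easily. It reasoned that the tert-butoxy group on C5 would push electron density into the cation and make C1 attack C7 more readily. It assumed that the lowest minimum would be an extended form, and it reasoned that bending into a U shape should add some cost. The forecaster reasoned that the reaction should be clearly downhill, since a new carbon-carbon bond would form at the cost of one pi bond. It thought that the two oxygens would stabilise the resulting cation well, which is probably a mistake: only the tert-butoxy oxygen shares the charge by resonance, since the hydroxyl group sits on the middle carbon of the allyl cation.

Now for numbers, and one convention comes with them: barriers are counted from the reactant at its lowest located minimum; unless something else is named they are given in electronic energy, in the gas phase, at ωB97M-V/def2-TZVP//B3LYP-D3(BJ)/def2-SVP. For this ring closure the calculation finds a barrier in electronic energy above the reactant at its lowest located minimum at ωB97M-V/def2-TZVP//B3LYP-D3(BJ)/def2-SVP in the gas phase that comes to 19.0 kcal/mol. As for the height of the climb, the blind forecast of 13.0 kcal/mol for the barrier in electronic energy above the reactant at its lowest located minimum at ωB97M-V/def2-TZVP//B3LYP-D3(BJ)/def2-SVP in the gas phase lies 6.0 kcal/mol under the calculated value. Between the two sides the calculation has a reaction energy of -23.8 kcal/mol in electronic energy between the separate, relaxed molecules of the two sides at ωB97M-V/def2-TZVP//B3LYP-D3(BJ)/def2-SVP in the gas phase. The blind forecast of -12.0 kcal/mol for the reaction energy in electronic energy between the separate, relaxed molecules of the two sides at ωB97M-V/def2-TZVP//B3LYP-D3(BJ)/def2-SVP in the gas phase lies 11.8 kcal/mol over the calculated value.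

Now keep the saddle point and change only the kind of energy. The next rung gives a barrier in electronic energy with zero-point energy above the reactant at its lowest located minimum at ωB97M-V/def2-TZVP//B3LYP-D3(BJ)/def2-SVP in the gas phase that comes to 18.5 kcal/mol. One rung on stands a barrier in enthalpy above the reactant at its lowest located minimum at ωB97M-V/def2-TZVP//B3LYP-D3(BJ)/def2-SVP in the gas phase that comes to 18.0 kcal/mol.

The free energy of activation is the difference in free energy between the saddle point and the reactant, the quantity that enters the rate of a step.

Its plainest form here is a barrier in free energy (harmonic, 1 atm) above the reactant at its lowest located minimum at ωB97M-V/def2-TZVP//B3LYP-D3(BJ)/def2-SVP in the gas phase that comes to 19.7 kcal/mol. The treatment of the low modes gives a barrier in free energy (low modes after Grimme, 1 atm) above the reactant at its lowest located minimum at ωB97M-V/def2-TZVP//B3LYP-D3(BJ)/def2-SVP in the gas phase that comes to 19.3 kcal/mol. Then comes the standard state, with a barrier in free energy (harmonic, 1 M) above the reactant at its lowest located minimum at ωB97M-V/def2-TZVP//B3LYP-D3(BJ)/def2-SVP in the gas phase that comes to 19.7 kcal/mol.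

Next keep the geometries and change the method. Side by side, the barrier in electronic energy above the reactant at its lowest located minimum in the gas phase, always with the saddle point and the minima on both sides as optimised at B3LYP-D3(BJ)/def2-SVP, comes to 19.8 kcal/mol at B3LYP-D3(BJ)/def2-SVP, 18.3 kcal/mol at B3LYP-D3(BJ)/6-31G(d), 19.8 kcal/mol at ωB97X-D/6-311+G(d,p), 21.0 kcal/mol at ωB97X-D/def2-SVP and 19.0 kcal/mol at ωB97M-V/def2-TZVP.

Last, the surroundings of the cation change. Going from the gas phase to the SMD (solvation model based on density) continuum model of acetonitrile at B3LYP-D3(BJ)/def2-SVP, in electronic energy, lowers the barrier, counted from the reactant at its lowest located minimum, by 4.0 kcal/mol, and going from the gas phase to the SMD (solvation model based on density) continuum model of toluene at B3LYP-D3(BJ)/def2-SVP, in electronic energy, lowers the barrier, counted from the reactant at its lowest located minimum, by 1.9 kcal/mol.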